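In `C/[CH:2]=[CH:9]/[CH-:6][N+:8]#[C:4]c1cccc(F)c1>>C[C@H:2]1[CH:9]=[CH:6][N:8]=[C:4]1c1cccc(F)c1`, a methyl group sits on C2, one carbon of the drawn alkene, and a meta-fluorophenyl group sits on C4, the carbon triply bonded to N8. The step drawn here, read from left to right, is a 1,5-electrocyclisation of a C-vinyl nitrile ylide. The reactant `C/[CH:2]=[CH:9]/[CH-:6][N+:8]#[C:4]c1cccc(F)c1` is an open chain whose five reacting atoms run C2, C9, C6, N8, C4. C9 bears one hydrogen, C6 bears one hydrogen and the formal negative charge, and N8 carries the formal positive charge. In the product `C[C@H:2]1[CH:9]=[CH:6][N:8]=[C:4]1c1cccc(F)c1`, C4-C2 forms and joins the two ends of that chain into a five-membered ring containing the nitrogen. C9-C2 drops to a single bond and C6-C9 rises to a double bond. The triple bond at N8 becomes a carbon-nitrogen double bond, and the product carries no formal charge. C2 is now a stereocentre bearing the methyl group, one hydrogen and the new bond to C4, and C4 bears the aryl group beside its double bond to N8. The class here is one where one molecule passes through the saddle point; the barriers stand above the reactant at its lowest located minimum, and B3LYP-D3(BJ)/def2-SVP, gas phase, supplied energies, geometries and harmonic frequencies. To the electronic barrier is added the change in zero-point energy, the energy that a molecule's vibrations keep even at absolute zero. For this step the calculation gives 11.9 kcal/mol in electronic energy and 11.7 kcal/mol with zero-point energy: its correction is -0.2 kcal/mol. 145 of this class's steps give a median correction of -0.4 kcal/mol; their middle four fifths span -0.6 kcal/mol to -0.2 kcal/mol; the step told here lies at the upper end of that range. Take 0.4 kcal/mol off a further step's electronic barrier to estimate its barrier with zero-point energy; of the class's counted steps at least four in five lay within the margin, 0.2 kcal/mol. The rule's answer for this step is 11.5 kcal/mol, the calculated barrier 11.7 kcal/mol; they part by 0.2 kcal/mol: inside the margin.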